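`C[C:6]1=[C:5](C)[CH2:9][C:2](=[O:8])[CH2:3]1`

One position varies in this series: the group on C6. Six groups are tried there: 4-acetylphenyl, methoxycarbonyl, ethoxycarbonyl, methyl, 4-methoxyphenyl and propanoyl.

What do all six members share? Every member starts from a five-membered ring that holds a ketone and one carbon-carbon double bond. The ketone carbon is C2, bonded to O8, and the ring double bond is C5-C6. Two bonds break, C9-C2 and C3-C2, and C2 leaves with O8 as carbon monoxide. C9-C5 rises to a double bond, C6-C3 rises to a double bond, C2-O8 rises to a triple bond, and C5-C6 drops to a single bond. What remains is an open diene with methylene ends at C3 and C9. The methyl member shows the whole change: `C[C:6]1=[C:5](C)[CH2:9][C:2](=[O:8])[CH2:3]1>>C[C:6]([C:5](C)=[CH2:9])=[CH2:3].[C-:2]#[O+:8]`.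

Where does the varied group sit relative to these atoms? C6 is bonded to C3, one of the two carbons that hold C2 in the ring. C9, the other, is bonded to C5, which carries a methyl group in every member. The group on C6 therefore stands beside one of the two breaking bonds and is separated from the other by C5.

How do the members sort as drawn? Three have a carbonyl carbon bonded directly to C6: methoxycarbonyl, ethoxycarbonyl and propanoyl, as in `COC(=O)[C:6]1=[C:5](C)[CH2:9][C:2](=[O:8])[CH2:3]1`. Two have a benzene ring bonded to C6, with the second substituent para to that link: `CC(=O)c1ccc([C:6]2=[C:5](C)[CH2:9][C:2](=[O:8])[CH2:3]2)cc1` and `COc1ccc([C:6]2=[C:5](C)[CH2:9][C:2](=[O:8])[CH2:3]2)cc1`. Methyl stands apart. With methyl on both C5 and C6, the ring of `C[C:6]1=[C:5](C)[CH2:9][C:2](=[O:8])[CH2:3]1` reads the same from either side, and C9 and C3 are equivalent as drawn.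

How high is the climb to the transition state for each group? The level is ωB97M-V/def2-TZVP//B3LYP-D3(BJ)/def2-SVP in the gas phase and the energies are given in electronic energy, unless something else is named; a barrier is counted from the reactant at its lowest located minimum. Set a member with a benzene ring beside one with a carbonyl carbon on C6: the barrier in electronic energy above the reactant at its lowest located minimum at ωB97M-V/def2-TZVP//B3LYP-D3(BJ)/def2-SVP in the gas phase for the 4-acetylphenyl member, 57.7 kcal/mol, and that for the methoxycarbonyl member, 57.8 kcal/mol, are about the same. The next pair crosses the groups as well: the barrier in electronic energy above the reactant at its lowest located minimum at ωB97M-V/def2-TZVP//B3LYP-D3(BJ)/def2-SVP in the gas phase for the ethoxycarbonyl member, 57.7 kcal/mol, and that for the methyl member, 58.5 kcal/mol, are about the same. The 4-methoxyphenyl member comes out with a barrier of 58.1 kcal/mol in electronic energy above the reactant at its lowest located minimum at ωB97M-V/def2-TZVP//B3LYP-D3(BJ)/def2-SVP in the gas phase for the 4-methoxyphenyl member. The propanoyl member carries a barrier of 57.1 kcal/mol in electronic energy above the reactant at its lowest located minimum at ωB97M-V/def2-TZVP//B3LYP-D3(BJ)/def2-SVP in the gas phase for the propanoyl member. Over all six groups the calculation spans a range of 1.4 kcal/mol between the lowest and the highest value of the barrier in electronic energy above the reactant at its lowest located minimum at ωB97M-V/def2-TZVP//B3LYP-D3(BJ)/def2-SVP in the gas phase in the series.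

How much energy does the full change from ring to diene and carbon monoxide cost for each group? In rising order of the reaction energy in electronic energy between the separate, relaxed molecules of the two sides at ωB97M-V/def2-TZVP//B3LYP-D3(BJ)/def2-SVP in the gas phase: the methyl member, 26.0 kcal/mol, and the 4-acetylphenyl member, 26.7 kcal/mol, and the 4-methoxyphenyl member, 27.0 kcal/mol, about the same; the propanoyl member, 28.5 kcal/mol; the methoxycarbonyl member, 30.3 kcal/mol, and the ethoxycarbonyl member, 30.4 kcal/mol, about the same. Across the series the barrier in electronic energy above the reactant at its lowest located minimum at ωB97M-V/def2-TZVP//B3LYP-D3(BJ)/def2-SVP in the gas phase shows no usable straight-line relation with the reaction energy in electronic energy between the separate, relaxed molecules of the two sides at ωB97M-V/def2-TZVP//B3LYP-D3(BJ)/def2-SVP in the gas phase.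

The next question concerns geometry. At the transition state, how long are the two bonds to C2 in each member? In rising order of the length of C9-C2 at the transition state: the methyl member, 2.10 Å; the 4-methoxyphenyl member, 2.15 Å, and the 4-acetylphenyl member, 2.17 Å, about the same; the propanoyl member, 2.23 Å, and the ethoxycarbonyl member, 2.25 Å, and the methoxycarbonyl member, 2.25 Å, about the same. On the side of C6, the members with methyl or a benzene ring give C3-C2 measuring 2.10 Å at the transition state of the methyl member, C3-C2 measuring 2.07 Å at the transition state of the 4-methoxyphenyl member and C3-C2 measuring 2.07 Å at the transition state of the 4-acetylphenyl member. The three members with a carbonyl carbon on C6 give C3-C2 measuring 2.05 Å at the transition state of the propanoyl member, C3-C2 measuring 2.04 Å at the transition state of the ethoxycarbonyl member and C3-C2 measuring 2.04 Å at the transition state of the methoxycarbonyl member.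

The bond orders are of Wiberg's kind, in the IAO basis, at B3LYP-D3(BJ)/def2-SVP. On that scale, how far have the two breaking bonds come at the transition state? For the members with methyl or a benzene ring on C6, the two breaking bonds have made 57% of their change in bond order on average at the transition state of the methyl member; the two breaking bonds have made 58% of their change in bond order on average at the transition state of the 4-methoxyphenyl member; the two breaking bonds have made 58% of their change in bond order on average at the transition state of the 4-acetylphenyl member. For the three with a carbonyl carbon on C6, the two breaking bonds have made 60% of their change in bond order on average at the transition state of the propanoyl member; the two breaking bonds have made 60% of their change in bond order on average at the transition state of the ethoxycarbonyl member; the two breaking bonds have made 60% of their change in bond order on average at the transition state of the methoxycarbonyl member. Two members can also be read bond by bond: C9-C2 and C3-C2 are about equally far along at the transition state of the methyl member, and C9-C2 and C3-C2 are about equally far along at the transition state of the 4-methoxyphenyl member.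

How evenly do the two bonds change in each member? The calculation assigns a synchronicity of 1.00 at the transition state of the methyl member, a synchronicity of 0.96 at the transition state of the 4-methoxyphenyl member and a synchronicity of 0.95 at the transition state of the 4-acetylphenyl member. Among the members with a carbonyl carbon on C6 it assigns a synchronicity of 0.91 at the transition state of the propanoyl member, a synchronicity of 0.90 at the transition state of the ethoxycarbonyl member and a synchronicity of 0.90 at the transition state of the methoxycarbonyl member.

Last, where does each transition state lie on the path from ring to diene? For the members with methyl or a benzene ring on C6, the transition state of the methyl member is central; the transition state of the 4-methoxyphenyl member is central; the transition state of the 4-acetylphenyl member is central. For the remaining three, the transition state of the propanoyl member is late; the transition state of the ethoxycarbonyl member is late; the transition state of the methoxycarbonyl member is late.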